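Let us begin with what the forecaster has in front of it, and what it lacks. It has the two drawn molecules, the drawn product, the list of bonds that change, the method and the medium. It has no geometry of the saddle point and no energy at all.

We write the reaction on the board: `Cl/[CH:2]=[CH:7]/[CH:3]=[CH2:5].COC(=O)[C:4](CO)=[CH2:6]>>COC(=O)[C@:4]1(CO)[C@@H:2](Cl)[CH:7]=[CH:3][CH2:5][CH2:6]1`. To fix our names, partner A is `[CH2:5]=[CH:3]/[CH:7]=[CH:2]/Cl`, which bears C2, C3, C5 and C7, and partner B is `[CH2:6]=[C:4](CO)C(=O)OC`, which bears C4 and C6. Reading the drawing, C2 carries the chlorine and C5 is a plain methylene end. On the other molecule C4 carries both the ester group and the hydroxymethyl group, and C6 is again a methylene end. Two bonds form, C5-C6 and C2-C4, and a six-membered carbocycle results in which C4 has four carbon neighbours. In the drawing C5-C3, C7-C2 and C6-C4 each drop to a single bond, while C3-C7 rises to a double bond. The reacting atoms form a ring of six atoms at the saddle point, and the arrangement treated here is the exo one, with the ester carbonyl group s-cis to the C6-C4 double bond.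

Now the reasoning from the structures alone. The forecaster reasoned that the two ends of the new ring are unequal. It thought that C4 and C2, each loaded with substituents, would be the reluctant pair. It reasoned that the ester pulls electron density away from C4, so that this carbon should be slow to bond. The two methylene ends, C5 and C6, were expected to meet readily, with C5 pictured as the attacking end and C6 as the receiving end of the acrylate. The forecaster concluded that the C5-C6 distance should be the short one at the saddle point and that C2-C4 should still be long there. For the barrier, the forecaster argued that the doubly substituted C4 and the chlorine at C2 should make the approach costly, and that the exo arrangement would offer no compensating overlap with the carbonyl group. It thought that bringing two molecules into one should add a further cost in free energy. Finally, the forecaster reasoned that a strongly exothermic reaction with only one bond substantially made should have a saddle point close to the reactant side.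

We turn to the calculation, geometry before energy. In the optimised saddle point we find C5-C6 at 2.08 Å at the transition state. The forecast of 2.12 Å for C5-C6 came out 0.04 Å too long, which counts as a hit. At the other end of the ring, the same structure has C2-C4 at 2.50 Å. For this second distance, the forecast of 2.65 Å for C2-C4 came out 0.15 Å too long, which counts as a hit. For scale, the finished ring shows C5-C6 at 1.53 Å at the product end of the path and C2-C4 at 1.54 Å.

Distances are one measure, and bond orders are another. A word on definitions: by bond order is meant the Wiberg bond order in the IAO basis, by charge the IAO charge, at B3LYP-D3(BJ)/def2-SVP. On that measure, the bond order of C5-C6 at the transition state, 0.45, is larger than that of C2-C4, 0.23. Set against the finished bonds, C5-C6 has covered 45% of the way to its product bond order at the transition state, and C2-C4 has covered 24% of the way to its product bond order. On average the two forming bonds stand at 34% of their change in bond order. On the place of the saddle point along the path: the blind forecast that the transition state would be early holds: the saddle point is early.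

Which way does charge move between the two molecules? The fragment charges say that partner A has given up 0.08 e of charge at the transition state. The frontier orbitals give the accompanying figures: the gap from the HOMO of partner A to the LUMO of partner B at B3LYP-D3(BJ)/def2-SVP, 4.9 eV, is smaller than the gap from the HOMO of partner B to the LUMO of partner A at B3LYP-D3(BJ)/def2-SVP, 6.1 eV.

Now we need energies, and with them a convention: unless something else is named, an energy here is a free energy (harmonic, 1 M) at B3LYP-D3(BJ)/def2-TZVP on geometries from B3LYP-D3(BJ)/def2-SVP in the gas phase, and a barrier is counted from the separated molecules. We ask what it costs to bend each molecule into its shape at the saddle point. Here the 17.8 kcal/mol of electronic energy to distort partner A, the 12.1 kcal/mol of electronic energy to distort partner B and the electronic interaction energy of -20.7 kcal/mol between them add up to the barrier of 9.2 kcal/mol in electronic energy above the separated molecules at B3LYP-D3(BJ)/def2-SVP in the gas phase. The medium is our next question, and going from the gas phase to the SMD (solvation model based on density) continuum model of toluene at B3LYP-D3(BJ)/def2-SVP, in electronic energy, moves the barrier, counted from the separated molecules, by 0.4 kcal/mol, which counts as about the same. In the other solvent model we look at, going from the gas phase to the SMD (solvation model based on density) continuum model of acetonitrile at B3LYP-D3(BJ)/def2-SVP, in electronic energy, moves the barrier, counted from the separated molecules, by 0.2 kcal/mol, which counts as about the same. The product side comes with a reaction energy in free energy (harmonic, 1 M) between the separate, relaxed molecules of the two sides at B3LYP-D3(BJ)/def2-TZVP//B3LYP-D3(BJ)/def2-SVP in the gas phase that comes to -19.4 kcal/mol. That leaves the quantity we set out to find, and for it the calculation gives a barrier of 27.3 kcal/mol in free energy (harmonic, 1 M) above the separated molecules at B3LYP-D3(BJ)/def2-TZVP//B3LYP-D3(BJ)/def2-SVP in the gas phase. The blind forecast of 29.0 kcal/mol for the barrier in free energy (harmonic, 1 M) above the separated molecules at B3LYP-D3(BJ)/def2-TZVP//B3LYP-D3(BJ)/def2-SVP in the gas phase came out 1.7 kcal/mol too high, which counts as a hit. For steps of this kind the more reliable ωB97M-V/def2-TZVP puts the reaction energy about 10 kcal/mol lower than B3LYP-D3(BJ)/def2-TZVP does, which would make it about -29 kcal/mol in free energy for this step. For steps of this kind ωB97M-V/def2-TZVP puts the barrier about 3 kcal/mol higher than B3LYP-D3(BJ)/def2-TZVP does.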